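On the left stands `C/[N:9]=[N+:3](\C)[N-:4]C`: a chain of three nitrogens, N9, N3 and N4, each bearing one methyl group. Beside it stands `c1csc([C:2]#[CH:5])c1`: C2 bears a thiophene ring, joined through the ring carbon next to sulfur, and C5 is the terminal carbon, bearing one hydrogen. The product as drawn is `C[N:9]1[N:3](C)[N:4](C)[C:2](c2cccs2)=[CH:5]1`.

The step drawn here, read from left to right, is a 1,3-dipolar cycloaddition of an azimine to an alkyne.

What does the nitrogen chain carry as drawn? N3, the middle atom, has a formal plus charge and N4 a formal minus charge. N9 is joined to N3 by a double bond, and N3-N4 is drawn as a single bond. The two ends of the chain are therefore N9 and N4, and each end bears a methyl group.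

What does the alkyne bring? C2 and C5 are joined by a triple bond. One end of that bond bears the thiophene ring and the other bears hydrogen, so the two ends of the alkyne are distinct as drawn.

Which end of the chain meets which end of the alkyne? N9 meets the terminal carbon, and N9-C5 forms. N4 meets the carbon with the thiophene ring, and N4-C2 forms. Two bonds form and none breaks. N9-N3 drops to a single bond, and C5-C2 drops to a double bond. At the saddle point the reacting atoms N9, N3, N4, C2 and C5 form a ring of five atoms.

What is new in the product? It has a five-membered ring closed by the two new bonds, with three methyl-bearing nitrogens in a row. C2 now bears N4 beside its thiophene ring, C5 bears N9 beside its hydrogen, and no formal charge remains.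

In this class two molecules meet at the saddle point; level, geometries and harmonic frequencies: B3LYP-D3(BJ)/def2-SVP; ideal gases, 298.15 K, 1 atm each; barriers count from the separated molecules. From electronic to Gibbs free energy a barrier adds three changes: zero-point energy, thermal enthalpy, and entropy times minus the temperature. 18.6 kcal/mol in electronic energy, 31.4 kcal/mol in free energy: a correction of +12.8 kcal/mol. The entropy term alone comes to +12.6 kcal/mol: at the saddle point two molecules move as one unit, and free motion has turned into vibration. Four in five of 338 counted reactions of the class show a correction from +12.1 kcal/mol to +14.7 kcal/mol, median +13.7 kcal/mol; here it lies inside that range. Among these reactions a correction of +13.7 kcal/mol brought the electronic barrier to the one in free energy, within a margin of 1.6 kcal/mol, in at least four cases in five. Here: 18.6 kcal/mol plus 13.7 kcal/mol makes 32.3 kcal/mol, against 31.4 kcal/mol computed: 0.9 kcal/mol apart, inside the margin.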